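`C[Si](C)(C)C[C@@H:5]([C:8](C)=[O:7])[SiH3:6]`

Start with the bonds to be made and broken, Si6-O7 and Si6-C5, in the reaction as drawn: `C[Si](C)(C)C[C@@H:5]([C:8](C)=[O:7])[SiH3:6]>>C[Si](C)(C)C/[CH:5]=[C:8](/C)[O:7][SiH3:6]`. As drawn, from left to right, this step is a 1,3-shift of a silyl group from carbon to oxygen.

What do you have on the left? A ketone. Its carbonyl carbon is C8, its oxygen is O7, and C8 carries a methyl group besides. Next to C8 stands C5. C5 carries four different neighbours: a hydrogen, the carbonyl carbon C8, the silyl group at Si6, and a methylene group that bears a trimethylsilyl group. Si6 has three hydrogens on it and, as its fourth neighbour, C5.

And what do you have on the right? A silyl enol ether. Si6 now sits on O7, O7 sits on C8, and C8 is joined to C5 by a double bond. C8 still holds its methyl group. C5 still holds its hydrogen and the methylene group with the trimethylsilyl group on it, and it has three neighbours now in place of four.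

Which bonds change, then? Si6-C5 breaks and Si6-O7 forms. Those are the two bonds of the drawing that appear or vanish. What becomes of the atoms in between? C5-C8 rises to a double bond, and C8-O7 drops to a single bond.

Count along the chain from C5 through C8 to O7. You have three atoms there, and Si6 starts on one end of that chain and finishes on the other.

There are two silicon atoms in this molecule, so which one moves? The one labelled Si6, with its three hydrogens. The other silicon, with its three methyl groups, keeps the same neighbours on both sides of the arrow, and its methylene group stays on C5.
Counted from the minimum at the reactant end of the path, the energies are electronic, at B3LYP-D3(BJ)/def2-SVP in the gas phase; how far a bond has come is measured by the share made of its change in Wiberg bond order from end to end of the path. This step's barrier is 34.5 kcal/mol and its reaction energy -7.0 kcal/mol. At the saddle point Si6-O7 measures 1.94 Å (bond order 0.42) and Si6-C5 measures 2.23 Å (bond order 0.40). At the saddle point the two forming and breaking bonds have come 52% of their way on the mean; its class, 171 steps computed alike, has a median of 54%, with eight of ten from 52% to 55%: this step lies at the lower edge of that span, within a point of its end. Cut in two at their median reaction energy, -7.8 kcal/mol, these steps part so: the more downhill half has its saddle points at a median of 53%, the other half at 55%: in this class the bonds have come less far at the saddle points of the more downhill steps; this step is of the less downhill half. Three classes, computed alike and ordered by their median reaction energies, each with that median and, behind it, the median of how far the bonds have come at its saddle points: an addition of a singlet carbene to an alkyne (a cyclopropene forms), 207 steps: -55.8 kcal/mol, 27%; a 1,3-dipolar cycloaddition of a sulfine (a thiocarbonyl oxide) to an alkene, 511 steps: -32.1 kcal/mol, 37%; this step's class, 171 steps: -7.8 kcal/mol, 54%. On a next step of this step's class allow for 2 points to either side of the class's median: eight of ten or more of its steps lie within that; less far the more downhill that next step is. At the more reliable ωB97M-V/def2-TZVP the median reaction energy for the 1,3-dipolar cycloaddition of a sulfine to an alkene would be about -28 kcal/mol in place of -32.1 kcal/mol.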